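Bonds to make and break in `Br[C:6]#[N+:1][O-:7].CN(C)C(=O)[C:4]#[N:3]>>CN(C)C(=O)[c:4]1[o:7][n:1][c:6](Br)[n:3]1`: C6-N3 and O7-C4 are the two new bonds.

The step drawn here, read from left to right, is a 1,3-dipolar cycloaddition of a nitrile oxide to a nitrile.

Left side, two molecules. `[O-:7][N+:1]#[C:6]Br` is the nitrile oxide: a chain of bromine, C6, N1 and O7, with C6-N1 drawn as a triple bond, a formal positive charge on N1 and a formal negative charge on O7. `CN(C)C(=O)[C:4]#[N:3]` is the nitrile: N3-C4 is drawn as a triple bond, and C4 carries the carbonyl carbon of the dimethylamide group. Right side, one neutral molecule, `CN(C)C(=O)[c:4]1[n:3][c:6](Br)[n:1][o:7]1`: a five-membered ring running O7, N1, C6, N3, C4 and back to O7. Note for later: C6-N3 joins the nitrile oxide's carbon to the nitrile's nitrogen, and O7-C4 joins the nitrile oxide's oxygen to the nitrile's carbon. Nothing is cut as drawn: every pair of atoms bonded on the left is bonded on the right too. C6-N1 and N3-C4 are triple bonds on the left and ring bonds on the right. The formal charges on N1 and O7 are gone. In the ring, C6 and C4 are the two atoms with substituents; O7, N1 and N3 carry none.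

The geometries come from B3LYP-D3(BJ)/def2-SVP and stay the same at both levels; reaction energies are differences between the separate, relaxed molecules of the two sides; electronic energies in the gas phase are used throughout.

This step's reaction energy is -53.9 kcal/mol at B3LYP/def2-SVP and -58.4 kcal/mol at B3LYP-D3(BJ)/def2-SVP; that is a shift of -4.5 kcal/mol.

Over 66 counted steps of this class, the same change of level shifts the reaction energy by -4.4 kcal/mol in the median, by -5.0 kcal/mol to -3.7 kcal/mol in eight of ten; this step is among those counted and lies inside that span.

For a further step of this class, take 4.4 kcal/mol off the value at B3LYP/def2-SVP, and the result estimates its reaction energy at B3LYP-D3(BJ)/def2-SVP, usually to within 0.7 kcal/mol (how far the span above reaches from its median); that margin is on the change of level alone.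

Applied to this step, the rule turns -53.9 kcal/mol into -58.3 kcal/mol (less 4.4 kcal/mol), where B3LYP-D3(BJ)/def2-SVP gives -58.4 kcal/mol; 0.1 kcal/mol apart, inside the margin.

How often such an estimate holds was counted on some computed cases of the class; for further cases it may hold less often.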